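`Fc1ccc([C:2]2=[C:8](F)[C:3](=[O:5])[C:9](=[O:4])[O:6]2)cc1>>[O+:4]#[C-:9].Fc1ccc([C:2](=[O:6])[C:8](F)=[C:3]=[O:5])cc1`

`C[Si](C)(C)C[C:2]1=[C:8](F)[C:3](=[O:5])[C:9](=[O:4])[O:6]1>>C[Si](C)(C)C[C:2]([C:8](F)=[C:3]=[O:5])=[O:6].[C-:9]#[O+:4]`

The pair shown is made of two reactions of a single class: each time, from left to right as drawn, a loss of carbon monoxide from a furan-2,3-dione to an alpha-oxoketene.

The single change between the two structures is the group on C2: the 4-fluorophenyl member bears a 4-fluorophenyl group there, joined through a carbon of its benzene ring, and the (trimethylsilyl)methyl member bears a (trimethylsilyl)methyl group, joined through its methylene carbon. The left-hand side of each reaction holds one molecule, built on a five-membered ring. That ring runs O6, C2, C8, C3, C9 and closes back to O6. The right-hand side holds two molecules: carbon monoxide, made up of C9 and O4, and an open chain O6, C2, C8, C3, O5 that ends in the ketene unit. Two bonds break, O6-C9 and C9-C3, and no new pair of atoms is bonded. C8-C2 drops to a single bond, O6-C2 rises to a double bond, and C3-C8 rises to a double bond. C9-O4, drawn double on the left-hand side, is drawn triple in carbon monoxide. The changed group stands on C2 on both sides, directly on an atom whose bonds change. On the left-hand side C2 is next to O6, an end of the O6-C9 bond, and two bonds from C3, an end of the C9-C3 bond. On the right-hand side the group stands on the carbonyl carbon C2 of the alpha-oxoketene, next to C8 of the ketene unit, and carbon monoxide bears no part of it.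

Two reaction energies within 1.0 kcal/mol of each other are too close to call; otherwise the more negative one is named as the lower; a reaction energy is, for both members, the difference between the separate, relaxed molecules of the two sides, left-hand side subtracted from right-hand side; the four reaction energies are electronic energies, computed at B3LYP-D3(BJ)/def2-SVP; in the solvent model no structure is relaxed again: reactants and products stand as optimised in the gas phase. In the gas phase the 4-fluorophenyl member shows a reaction energy of 31.2 kcal/mol, the (trimethylsilyl)methyl member one of 28.8 kcal/mol: a difference of 2.4 kcal/mol, and the (trimethylsilyl)methyl member lies lower. Taken in a conductor-like polarizable continuum model of toluene, the reaction energy is 32.5 kcal/mol in the 4-fluorophenyl member's case and 30.3 kcal/mol in the (trimethylsilyl)methyl member's; the two differ by 2.2 kcal/mol, with the (trimethylsilyl)methyl member the lower. Run the (trimethylsilyl)methyl member's reaction forwards and the 4-fluorophenyl member's backwards, on paper: the energy of that exchange is the (trimethylsilyl)methyl member's reaction energy less the 4-fluorophenyl member's. On going from the gas phase to the conductor-like model of toluene the reaction energy of the 4-fluorophenyl member shifts by +1.3 kcal/mol, the one of the (trimethylsilyl)methyl member by +1.5 kcal/mol; the difference was -2.4 kcal/mol and becomes -2.2 kcal/mol: a change of 0.2 kcal/mol. For this class the count runs over 387 pairs, which draw on 281 reactions: 0.2 kcal/mol is the median size of a difference's change, 1.0 kcal/mol that of a reaction energy's shift; in eight pairs out of ten the change is 0.5 kcal/mol or less; a lower member can be named in the gas phase in 227 pairs: in the conductor-like model of toluene the same member is lower in 221, the other in none, and the call is too close in 6; the pairs counted for the class include this pair. In the case of one more pair from this class, estimate the difference in the conductor-like model of toluene by the one in the gas phase; eight times out of ten the two lie within 0.5 kcal/mol; the ranking is kept in 221 of 227 ranked pairs; for a single reaction energy the median shift is 1.0 kcal/mol: at least twice a difference's 0.2 kcal/mol; the accuracy of the continuum model is not what these counts test. Carried over unchanged, this pair's difference would be off by 0.2 kcal/mol, within the 0.5 kcal/mol allowed; in the gas phase as in the conductor-like model of toluene, the lower reaction energy belongs to the (trimethylsilyl)methyl member.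

How often such an estimate holds was counted on some computed cases of the class; for further cases it may hold less often.

With the geometries unchanged, a better level, ωB97M-V/def2-TZVP, gives gas-phase reaction energies of +23.2 kcal/mol for the 4-fluorophenyl member and +21.6 kcal/mol for the (trimethylsilyl)methyl member.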